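Start with what is drawn. In `COC(=O)[N-:6][N+:5](C)=[CH2:8]` the carbon C8 is an unsubstituted methylene end, doubly bonded to N5, which carries a methyl group and the positive formal charge. Next to it, N6 carries the negative formal charge and sits directly on the carbonyl carbon of a methyl ester group. In `N#CC[CH:7]=[CH2:1]` C1 is the free methylene end of the alkene and C7 bears a methylene group that leads on to the cyano group. C8-C1 forms and N6-C7 forms, so a five-membered ring with two adjacent nitrogens closes, giving `COC(=O)N1[C@H](CC#N)CCN1C`.

The forecaster reasoned that the ester group spreads out the negative charge on N6 and so should make the three-atom partner stable and its nitrogen end a weaker nucleophile. It reasoned that the cyano group, kept off the double bond by a methylene, would give only a mild inductive pull. The orbital match was expected to be mediocre, so the forecaster expected a barrier toward the upper range for this family of ring closures. For the reaction energy the forecaster argued that trading two pi bonds for two sigma bonds and quenching the charge separation should release energy, and that the lost delocalization would offset part of it.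

Now the numbers; energies are given in electronic energy at ωB97M-V/def2-TZVP//B3LYP-D3(BJ)/def2-SVP in the gas phase, unless something else is named, and a barrier is counted from the separated molecules. The exo saddle point has a barrier in electronic energy above the separated molecules at ωB97M-V/def2-TZVP//B3LYP-D3(BJ)/def2-SVP in the gas phase that comes to 1.2 kcal/mol. On the height of the climb, the blind forecast of 19.0 kcal/mol for the barrier in electronic energy above the separated molecules at ωB97M-V/def2-TZVP//B3LYP-D3(BJ)/def2-SVP in the gas phase lies 17.8 kcal/mol over the calculated value. The blind forecast of -33.0 kcal/mol for the reaction energy in electronic energy between the separate, relaxed molecules of the two sides at ωB97M-V/def2-TZVP//B3LYP-D3(BJ)/def2-SVP in the gas phase lies 22.4 kcal/mol over the calculated value.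

That barrier is only one way of quoting this saddle point. Zero-point energy is the vibrational energy that a molecule keeps even in its lowest state. With it included, the calculation gives a barrier in electronic energy with zero-point energy above the separated molecules at ωB97M-V/def2-TZVP//B3LYP-D3(BJ)/def2-SVP in the gas phase that comes to 2.9 kcal/mol. The next kind is a barrier in enthalpy above the separated molecules at ωB97M-V/def2-TZVP//B3LYP-D3(BJ)/def2-SVP in the gas phase that comes to 2.3 kcal/mol. Then comes a barrier in free energy (harmonic, 1 atm) above the separated molecules at ωB97M-V/def2-TZVP//B3LYP-D3(BJ)/def2-SVP in the gas phase that comes to 16.3 kcal/mol. Treating the soft vibrations differently leads to a barrier in free energy (low modes after Grimme, 1 atm) above the separated molecules at ωB97M-V/def2-TZVP//B3LYP-D3(BJ)/def2-SVP in the gas phase that comes to 16.7 kcal/mol. A change of standard state leaves a barrier in free energy (low modes after Grimme, 1 M) above the separated molecules at ωB97M-V/def2-TZVP//B3LYP-D3(BJ)/def2-SVP in the gas phase that comes to 14.8 kcal/mol.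

The method matters too: keeping the structures of the saddle point and of the minima on both sides as B3LYP-D3(BJ)/def2-SVP gave them, the barrier in electronic energy above the separated molecules in the gas phase is -4.7 kcal/mol at B3LYP-D3(BJ)/def2-SVP, -4.3 kcal/mol at B3LYP-D3(BJ)/6-31G(d), -2.2 kcal/mol at M06-2X/6-31G(d), 0.2 kcal/mol at ωB97X-D/6-311+G(d,p) and 1.2 kcal/mol at ωB97M-V/def2-TZVP. Finally the surroundings. For the polar medium, going from the gas phase to the SMD (solvation model based on density) continuum model of acetonitrile at B3LYP-D3(BJ)/def2-SVP, in electronic energy, raises the barrier, counted from the separated molecules, by 4.4 kcal/mol. For the nonpolar one, going from the gas phase to the SMD (solvation model based on density) continuum model of toluene at B3LYP-D3(BJ)/def2-SVP, in electronic energy, raises the barrier, counted from the separated molecules, by 2.0 kcal/mol.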